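`COC(=O)[C:2]1=[C:8](C)[CH2:9][S@:5](=O)[O:6][CH2:4]1>>COC(=O)[C:2]([C:8](C)=[CH2:9])=[CH2:4].O=[S:5]=[O:6]`

`C[C:8]1=[C:2](Br)[CH2:4][O:6][S@@:5](=O)[CH2:9]1>>C[C:8]([C:2](Br)=[CH2:4])=[CH2:9].O=[S:5]=[O:6]`

One class holds both reactions shown: taken from left to right as drawn, either one is a retro-hetero-Diels-Alder loss of sulfur dioxide from a sultine to a diene.

The methoxycarbonyl member and the bromo member share one ring on the left-hand side: a six-membered sultine running through C2, C8, C9, S5, O6 and C4, with a methyl group on C8 and an exocyclic oxygen on S5. The right-hand side of each member holds two molecules: an open-chain diene built on C4, C2, C8 and C9, and sulfur dioxide, made up of S5, O6 and the exocyclic oxygen. Two ring bonds are gone on the right: C9-S5 and C4-O6. The right-hand side has three double bonds that the left-hand side lacks: between C9 and C8, between C2 and C4, and between O6 and S5. The bond C8-C2, double in the ring, is single in the diene. The one group that is changed stands on C2: the methoxycarbonyl member carries a methoxycarbonyl group there, attached through its carbonyl carbon, and the bromo member a bromine atom. On the left-hand side, C2 is a ring atom of the C8-C2 double bond and is bonded to C4. On the right-hand side, C2 is an inner carbon of the diene. On both sides, the group sits directly on an atom whose bonds change.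

Two reaction energies within 1.0 kcal/mol of each other are too close to call; otherwise the more negative one is named as the lower; the level B3LYP-D3(BJ)/def2-SVP and the gas phase are common to the four reaction energies; both reaction energies are defined alike: the difference between the separate, relaxed molecules of the two sides, with the left-hand side subtracted; neither kind of energy has structures of its own: structures and harmonic frequencies are those of B3LYP-D3(BJ)/def2-SVP; the conditions behind a free energy are an ideal gas at 1 atm for each molecule, and 298.15 K; where one molecule becomes two, vibration is traded for the free motion of a further molecule, and the entropy so gained puts the reaction energy in free energy below the electronic one. In electronic energy, 16.9 kcal/mol is computed as the reaction energy of the methoxycarbonyl member, 18.3 kcal/mol as that of the bromo member; the two differ by 1.4 kcal/mol, with the methoxycarbonyl member the lower. In free energy the reaction energy of the methoxycarbonyl member is 1.3 kcal/mol and that of the bromo member 1.7 kcal/mol, 0.4 kcal/mol from each other: no lower member is named. The difference, the bromo member's reaction energy less the methoxycarbonyl member's, is itself a reaction energy: that of a formal exchange, the bromo member's reaction run forwards and the methoxycarbonyl member's run backwards. The shifts from electronic energy to free energy are -15.6 kcal/mol (the methoxycarbonyl member) and -16.6 kcal/mol (the bromo member): the difference goes from +1.4 kcal/mol to +0.4 kcal/mol, a change of 1.0 kcal/mol. Within the class (306 counted pairs from 266 reactions), this change of the kind of energy shifts a reaction energy by 16.2 kcal/mol and the difference within a pair by 0.4 kcal/mol, median sizes; in eight pairs out of ten the difference changes by at most 0.7 kcal/mol; a lower member is named in electronic energy in 159 pairs; in free energy that member stays lower in 138, gives way in none, and the call is too close in 21; this pair was itself counted for the class. Looking ahead to the next pair of this class, the difference in electronic energy is kept as the estimate in free energy, with 0.7 kcal/mol either way covering eight cases out of ten; of the 159 ranked pairs the ranking survives in 138; for a single reaction energy the median shift is 16.2 kcal/mol: at least twice a difference's 0.4 kcal/mol; the accuracy of the harmonic treatment is not what these counts test. Held against that rule, this pair's difference changes by 1.0 kcal/mol, outside the rule's 0.7 kcal/mol; the methoxycarbonyl member lies lower in electronic energy, while in free energy no lower member can be named.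

How often such an estimate holds was counted on some computed cases of the class; for further cases it may hold less often.

The def2-SVP basis is too small for the bonds of oxidised sulfur. The electronic reaction energies are better taken from ωB97M-V/def2-TZVP, which on the same geometries gives +10.6 kcal/mol for the methoxycarbonyl member and +11.4 kcal/mol for the bromo member. In free energy that makes -5.0 kcal/mol for the methoxycarbonyl member and -5.2 kcal/mol for the bromo member, which is downhill, not uphill.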